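`C[C:2](=[O:1])[N:4](C)[SiH2:7]c1ccccc1`

The bond Si7-O1 has to form and the bond Si7-N4 has to break in `C[C:2](=[O:1])[N:4](C)[SiH2:7]c1ccccc1>>C/[C:2]([O:1][SiH2:7]c1ccccc1)=[N:4]\C`. The step drawn here, read from left to right, is a 1,3-shift of a silyl group from nitrogen to oxygen. In the reactant, N4 carries a methyl group, the carbonyl carbon C2 and Si7, and Si7 carries a phenyl ring and two hydrogens. C2 bears a methyl group and O1, so the link from N4 to O1 runs through C2. In the product as drawn, Si7 is bonded to O1, C2-O1 drops to a single bond and N4-C2 rises to a double bond. The methyl groups and the phenyl ring stay on the atoms that carried them in the reactant.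

The saddle point of this step and the minima on both sides were optimised at B3LYP-D3(BJ)/def2-SVP. Single points at M06-2X/6-31G(d) and ωB97X-D/def2-SVP use those structures. How high is the saddle point at each of the three levels? How far apart do the numbers lie? Energies are given in electronic energy at B3LYP-D3(BJ)/def2-SVP in the gas phase, unless something else is named, and a barrier is counted from the reactant at its lowest located minimum. The level of the geometry gives a 14.3 kcal/mol barrier in electronic energy above the reactant at its lowest located minimum at B3LYP-D3(BJ)/def2-SVP in the gas phase. The first of the single points gives a 13.2 kcal/mol barrier in electronic energy above the reactant at its lowest located minimum at M06-2X/6-31G(d)//B3LYP-D3(BJ)/def2-SVP in the gas phase. The second of the single points gives a 14.2 kcal/mol barrier in electronic energy above the reactant at its lowest located minimum at ωB97X-D/def2-SVP//B3LYP-D3(BJ)/def2-SVP in the gas phase.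

Now the reaction energies, which compare the two sides of the drawn step. The level of the geometry arrives at a reaction energy in electronic energy between the separate, relaxed molecules of the two sides at B3LYP-D3(BJ)/def2-SVP in the gas phase that comes to 5.6 kcal/mol. The first single point arrives at a reaction energy in electronic energy between the separate, relaxed molecules of the two sides at M06-2X/6-31G(d)//B3LYP-D3(BJ)/def2-SVP in the gas phase that comes to 3.8 kcal/mol. The second single point arrives at a reaction energy in electronic energy between the separate, relaxed molecules of the two sides at ωB97X-D/def2-SVP//B3LYP-D3(BJ)/def2-SVP in the gas phase that comes to 6.9 kcal/mol.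

What remains is the size and direction of each shift in the barrier, measured from the level at which the structures were optimised. Going from B3LYP-D3(BJ)/def2-SVP to M06-2X/6-31G(d)//B3LYP-D3(BJ)/def2-SVP, in electronic energy in the gas phase, lowers the barrier, counted from the reactant at its lowest located minimum, by 1.1 kcal/mol. On those structures, going from B3LYP-D3(BJ)/def2-SVP to ωB97X-D/def2-SVP//B3LYP-D3(BJ)/def2-SVP, in electronic energy in the gas phase, moves the barrier, counted from the reactant at its lowest located minimum, by 0.1 kcal/mol, which counts as about the same.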